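`CC[C:5](=[CH2:1])[CH:6]=[O:9].C1C[CH:4]=[CH:3]O1`

C1-C4 and O9-C3 are the two bonds to make in the reaction as drawn: `CC[C:5](=[CH2:1])[CH:6]=[O:9].C1C[CH:4]=[CH:3]O1>>CC[C:5]1=[CH:6][O:9][C@@H:3]2OCC[C@@H:4]2[CH2:1]1`.

As drawn, from left to right, this step is a hetero-Diels-Alder reaction of a heterodiene with an alkene.

The heterodiene, `[CH2:1]=[C:5]([CH:6]=[O:9])CC`, is an unsaturated aldehyde. C6 is the aldehyde carbon, double-bonded to O9 and carrying one hydrogen. Its neighbour C5 carries an ethyl group and is double-bonded to the methylene end C1. The four atoms C1, C5, C6 and O9 therefore form the reacting chain of this molecule.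

The alkene, `[CH:4]1=[CH:3]OCC1`, is a five-membered ring made up of one oxygen, two methylene groups and the two carbons of the double bond C4-C3. Each of these two carbons carries one hydrogen. C3 is bonded to the ring oxygen, and C4 is bonded to a ring methylene group.

C1-C4 forms, joining the methylene end of the heterodiene to the ring carbon C4. O9-C3 forms, joining the aldehyde oxygen to the ring carbon that already bears the ring oxygen. C4-C3 drops to a single bond. C1-C5 drops to a single bond, and so does C6-O9, while C5-C6 rises to a double bond. No bond breaks outright in this step.

The product has a new six-membered ring of C1, C5, C6, O9, C3 and C4, fused to the five-membered ring through C4-C3. C3 now bears two oxygens, O9 and the ring oxygen. C1 is now a methylene group between C4 and C5, and the ethyl group on C5 stands on the new double bond.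

On geometries from B3LYP-D3(BJ)/def2-SVP throughout: electronic energies in the gas phase, with barriers from the separated molecules. This step's numbers are for its exo transition state, which lies above the endo one. 22.1 kcal/mol at B3LYP/def2-SVP, 14.7 kcal/mol at B3LYP-D3(BJ)/def2-SVP: this step's barrier moves by -7.4 kcal/mol between the two. Its class, 153 steps computed alike, has a median of -7.4 kcal/mol for that change, with eight of ten from -8.5 kcal/mol to -6.5 kcal/mol: this step lies inside that span. What to allow for on a next step of this class computed alike: 1.1 kcal/mol around the barrier at B3LYP/def2-SVP with the class's median added, as in eight of ten or more of these steps. For this step too the sum came within the allowance: 14.7 kcal/mol, 0.0 kcal/mol from its barrier at B3LYP-D3(BJ)/def2-SVP; with nothing added the two barriers lie 7.4 kcal/mol apart; this step is one of the 153 steps counted.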